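In the drawn reaction `C[N+:4](=[CH2:8])[N-:3]C(=O)C(F)(F)F.COC[C:7]#[CH:9]>>COC[C:7]1=[CH:9][N:3](C(=O)C(F)(F)F)[N:4](C)[CH2:8]1`, the azomethine imine carries its reacting atoms at the two ends of a three-atom chain. C8 is a methylene carbon, double-bonded to N4. N4 bears a methyl group and the formal positive charge. N3, bonded to N4, bears the formal negative charge and a trifluoroacetyl group. In the alkyne, C7 carries a methoxymethyl group, and C9 is the end carbon with one hydrogen. As drawn, from left to right, this step is a 1,3-dipolar cycloaddition of an azomethine imine to an alkyne. The new bonds are C8-C7 and N3-C9. C8-N4 drops to a single bond, and C7-C9 drops to a double bond. The product contains a five-membered ring.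

The forecaster reasoned that the trifluoroacetyl group pulls electron density out of the dipole and makes it more electrophilic. The forecaster judged the alkyne to be essentially unactivated. It reasoned that the frontier-orbital gap between the partners would not be small. It reasoned that an alkyne is a harder partner than an alkene because its in-plane pi bond must bend. The forecaster concluded that both points would raise the barrier. The forecaster reasoned that two new sigma bonds would replace one pi bond of the alkyne and the delocalized pi system of the dipole. The forecaster judged that these strong bonds would compensate for the lost charge separation, mistakenly counting that loss as a cost, when removing charge separation generally lowers the energy. It expected an exothermic reaction on the electronic energy surface.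

For the energies that follow, unless something else is named, barriers are counted from the separated molecules and given in electronic energy, in the gas phase, at ωB97M-V/def2-TZVP//B3LYP-D3(BJ)/def2-SVP. The calculation arrives at a barrier of 10.4 kcal/mol at ωB97M-V/def2-TZVP//B3LYP-D3(BJ)/def2-SVP in the gas phase, in electronic energy, above the separated molecules. The blind forecast of 21.0 kcal/mol for the barrier in electronic energy above the separated molecules at ωB97M-V/def2-TZVP//B3LYP-D3(BJ)/def2-SVP in the gas phase proved 10.6 kcal/mol too high.

The same geometries can then be scored with other methods. Side by side, the barrier in electronic energy above the separated molecules in the gas phase, always with the saddle point and the minima on both sides as optimised at B3LYP-D3(BJ)/def2-SVP, comes to 3.9 kcal/mol at B3LYP-D3(BJ)/def2-SVP, 3.4 kcal/mol at B3LYP-D3(BJ)/6-31G(d), 3.0 kcal/mol at PBE0-D3(BJ)/def2-SVP, 7.0 kcal/mol at ωB97X-D/def2-SVP and 10.4 kcal/mol at ωB97M-V/def2-TZVP. Against the geometry's own level, going from B3LYP-D3(BJ)/def2-SVP to B3LYP-D3(BJ)/6-31G(d)//B3LYP-D3(BJ)/def2-SVP, in electronic energy in the gas phase, moves the barrier, counted from the separated molecules, by 0.5 kcal/mol: the two values count as about the same. Likewise, going from B3LYP-D3(BJ)/def2-SVP to PBE0-D3(BJ)/def2-SVP//B3LYP-D3(BJ)/def2-SVP, in electronic energy in the gas phase, moves the barrier, counted from the separated molecules, by 0.9 kcal/mol: the two values count as about the same. In the last of these comparisons, going from B3LYP-D3(BJ)/def2-SVP to ωB97X-D/def2-SVP//B3LYP-D3(BJ)/def2-SVP, in electronic energy in the gas phase, raises the barrier, counted from the separated molecules, by 3.1 kcal/mol.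

The step leads to the ring product `COCC1=CN(C(=O)C(F)(F)F)N(C)C1`. The path closes with a -56.3 kcal/mol reaction energy at ωB97M-V/def2-TZVP//B3LYP-D3(BJ)/def2-SVP in the gas phase, in electronic energy, between the minima at the two ends of the path. The same minima give a -56.2 kcal/mol reaction energy at B3LYP-D3(BJ)/def2-SVP in the gas phase, in electronic energy, between the minima at the two ends of the path. The separated molecules give a -60.2 kcal/mol reaction energy at ωB97M-V/def2-TZVP//B3LYP-D3(BJ)/def2-SVP in the gas phase, in electronic energy, between the separate, relaxed molecules of the two sides. The blind forecast of -52.0 kcal/mol for the reaction energy in electronic energy between the separate, relaxed molecules of the two sides at ωB97M-V/def2-TZVP//B3LYP-D3(BJ)/def2-SVP in the gas phase proved 8.2 kcal/mol too high.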